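In the drawn reaction `Clc1ccc([C:1]([CH:8]=[C:2]=[O:5])=[O:4])cc1.C[C:3]#[CH:7]>>C[c:3]1[c:2](=[O:5])[cH:8][c:1](-c2ccc(Cl)cc2)[o:4][cH:7]1`, a phenyl ring with chlorine para to its point of attachment sits on the carbonyl carbon C1. C1 holds O4 by a double bond and is joined by a single bond to C8, which bears one hydrogen; C8 is doubly bonded to C2, the ketene carbon, and C2 is doubly bonded to O5. In the alkyne, C3 bears a methyl group and C7 bears one hydrogen, with a triple bond between them.

The step drawn here, read from left to right, is a [4+2] cycloaddition of an alpha-oxoketene with an alkyne to a 4H-pyran-4-one.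

The reactant `[O:5]=[C:2]=[CH:8][C:1](=[O:4])c1ccc(Cl)cc1` supplies the four-atom chain O4, C1, C8 and C2 to the new ring, and the reactant `[CH:7]#[C:3]C`, propyne, supplies the two atoms C3 and C7. The product `C[c:3]1[cH:7][o:4][c:1](-c2ccc(Cl)cc2)[cH:8][c:2]1=[O:5]` is one molecule with a six-membered ring of five carbons and one oxygen, running O4, C1, C8, C2, C3, C7 and back to O4. Two bonds form: O4-C7 joins the carbonyl oxygen to the hydrogen-bearing alkyne carbon, and C2-C3 joins the ketene carbon to the methyl-bearing alkyne carbon. No bond breaks outright. O4-C1 drops to a single bond, C8-C2 drops to a single bond, and C1-C8 rises to a double bond. C7-C3, a triple bond in the alkyne, is a double bond in the product. On the product side, C2 is the ring's carbonyl carbon, flanked by C8 and C3, and O4 is the ring oxygen between C1 and C7.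

One set of geometries, optimised at B3LYP-D3(BJ)/def2-SVP, serves both levels; a reaction energy is the difference between the separate, relaxed molecules of the two sides; all energies are electronic energies in the gas phase. For this step the calculation gives a reaction energy of -56.4 kcal/mol at B3LYP/def2-SVP and of -62.5 kcal/mol at B3LYP-D3(BJ)/def2-SVP; the shift is -6.1 kcal/mol. In this class, with 277 steps counted, the same change of level shifts the reaction energy by -6.0 kcal/mol in the median, by -7.2 kcal/mol to -4.8 kcal/mol in eight of ten; this step, one of those counted, lies inside that span. Given a further step of the class, the class's rule gives its reaction energy at B3LYP-D3(BJ)/def2-SVP as the one at B3LYP/def2-SVP less 6.0 kcal/mol; the margin is 1.2 kcal/mol, that span's farthest reach from its median; such a margin covers the move from one level to the other and says nothing of the error left at the second. This step by the rule: -56.4 kcal/mol less 6.0 kcal/mol comes to -62.4 kcal/mol; the calculation at B3LYP-D3(BJ)/def2-SVP has -62.5 kcal/mol, 0.1 kcal/mol away, inside the margin. On the same geometries the more reliable ωB97M-V/def2-TZVP gives this step a reaction energy of -55.3 kcal/mol.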